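Drawn structure first: `c1c(c[cH:5][c:10]([c:3]1[Cl:8])-[c:6]1[cH:2]s/c(=N\N=C(/C)c2ncccc2)[n:4]1[CH3:9])Cl`. Begin at the pyridine ring, where the carbon beside the ring nitrogen holds a carbon bearing a methyl group. That carbon is doubly bonded to a nitrogen, which is singly bonded to the next nitrogen, and that one is doubly bonded to a carbon of a five-membered ring. Walk around this ring and you meet sulfur, C2, C6 and N4. C6 holds the dichlorophenyl ring through C10, and C10-C6 is the moving part. The motion is a turn around the bond linking two aromatic rings, by way of the flat form. Around C10-C6, C3 bears a chlorine, C5 bears a hydrogen, N4 bears a methyl group and C2 bears a hydrogen. In the flat form C3 lines up with C2, and C5 with N4. Energies and coordinates rest on OrbMol v2 (a neural network potential).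

The forecaster looked only at the drawing and judged this flat passage the easier one, since the alternative pushed chlorine straight into the methyl group. Even so, the forecaster saw congestion on both edges at once, with the chlorine pointing at the hydrogen on C2 and the hydrogen on C5 pointing into the methyl group, each contact costing about what a singly chlorinated biaryl pays. The forecaster allowed some relief from the wider exterior angles of a five-membered ring and from bond angles splaying outward. Some conjugation also returned in the flat form, though the forecaster thought the electron-rich ring gave back only a modest amount. At the start, the forecaster pictured the chlorine and the methyl group driving the rings far from coplanar, yet short of perpendicular, as a little overlap stayed favourable. Leaving that twisted minimum gave up the relief on both edges and won back little, which led the forecaster to a moderate barrier, above that of an unhindered biaryl and far below that of a locked one.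

Now the calculation, and my note to self is to read the geometry before touching any energy. The angle between the two ring planes reads 1° in the transition structure, against about 65° in the form it leaves and about 65° in the form it reaches. On the twist at the start the forecaster named 68°, which is about 3° too wide. The torsion angle C3-C10-C6-N4 is -179° at the transition state. Quick skeleton checks follow, worth a line each in these notes. In the form it leaves C10-C6 is 1.48 Å, at the transition state 1.49 Å, in the form it reaches 1.48 Å. The angle C10-C6-C2 keeps the value 125° from start to end. Then come the contacts, the entries to copy onto a flash card. On the edge where C3 faces C2, the closest contact at the saddle point is Cl8···H2 at 2.29 Å. Where C5 passes N4, H5···H9 closes to 1.94 Å at the saddle point. Energies come last. Barriers count from the starting form, as gas-phase electronic energy, unless said otherwise. The passage costs a 13.5 kcal/mol barrier in electronic energy. The path was traced from one initial conformer. The guess for the barrier in electronic energy, 8.0 kcal/mol, was 5.5 kcal/mol too low. Thermal corrections give 15.0 kcal/mol as the free energy of activation at 298 K (low modes treated after Grimme). The potential imitates ωB97M-V/def2-TZVPD. One last entry for the notes. The end lies at 0.0 kcal/mol in electronic energy against the start, which counts as level. In free energy at 298 K, end minus start is 0.2 kcal/mol. Only this passage was computed, not the one that brings C3 past N4.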